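Notes to self, bonds to account for in `C[C@@H:9]([CH3:8])[N+:4](C)(C)[CH-:5]C#N>>C[CH:9]=[CH2:8].C[N:4](C)[CH2:5]C#N`: H8-C5 forms, H8-C8 breaks, C9-N4 breaks. The step drawn here, read from left to right, is an alpha',beta elimination of a free ammonium ylide over five centres, the ylide carbon taking the beta hydrogen, giving an alkene and a tertiary amine.

Reading the drawing: N4 carries the formal plus charge, two methyl groups, the isopropyl carbon C9 and the ylide carbon C5. C5 carries the formal minus charge and the cyano group. H8 is bonded to C8, a methyl carbon of the isopropyl group, and C8 is bonded to C9. On the product side C8-C9 rises to a double bond, and N4 is a neutral amine nitrogen, with the former H8 now on C5.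

Open points: where does H8 stand between C8 and C5 at the saddle point? How stretched is C9-N4 by then? Does the ylide carbon keep its negative charge as H8 comes over? How high is the climb, and where does the step end?

Geometry comes next. The saddle point has a single imaginary frequency of 306i cm-1 and lengths of 1.68 Å for H8-C5 and 1.21 Å for H8-C8 and 2.26 Å for C9-N4 at the transition state. For scale, the reactant end of the path has H8-C8 at 1.10 Å at the reactant end of the path and C9-N4 at 1.57 Å. Of the stretching of the three forming and breaking bonds in the imaginary mode, H8-C5 makes up 74%.

To judge how far each bond has come, I need a common measure: by bond order is meant the Wiberg bond order in the IAO basis, by charge the IAO charge, at B3LYP-D3(BJ)/def2-SVP. The transition state carries H8-C5 with a bond order of 0.23 at the transition state, H8-C8 with a bond order of 0.69 and C9-N4 with a bond order of 0.33. As a share of the whole change, C9-N4 stands at 61% of its change in bond order. Which bond is out in front of which? At the transition state, H8-C5 is less advanced than C9-N4, and at the transition state, C9-N4 is further along than H8-C8. Where on the path does this place the saddle point? On average the three forming and breaking bonds stand at 38% of their change in bond order at the transition state, and this is an early transition state.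

Now the ylide carbon: the calculation has C5 with a charge of -0.47 e at the reactant end of the path and C5 with a charge of -0.26 e at the transition state.

Last come the energies. Unless something else is named, barriers are counted from the reactant at its lowest located minimum and given in free energy (harmonic, 1 M), in the gas phase, at ωB97M-V/def2-TZVP//B3LYP-D3(BJ)/def2-SVP. Starting from the ylide `CC(C)[N+](C)(C)[CH-]C#N`, the calculation gives a 19.9 kcal/mol barrier at ωB97M-V/def2-TZVP//B3LYP-D3(BJ)/def2-SVP in the gas phase, in free energy (harmonic, 1 M), above the reactant at its lowest located minimum. The step ends with a -33.1 kcal/mol reaction energy at ωB97M-V/def2-TZVP//B3LYP-D3(BJ)/def2-SVP in the gas phase, in free energy (harmonic, 1 M), between the separate, relaxed molecules of the two sides.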